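Rings come first in answering your question about how these amides turn. In `c12c(cnn1[C@H]1C[C@@H]3C[C@@H]3C1)cnc(Nc1cn(C)[c:1](c1)[C:6]([N:4]1[C@@H:3](CC[CH2:2]1)C)=[O:5])n2`, molecule A, a pyrrole ring with a methyl on its nitrogen is linked through an amine nitrogen to a pyrimidine fused with a pyrazole, and the pyrazole nitrogen carries a cyclopentane fused with a cyclopropane. C1 of the pyrrole bonds to the carbonyl carbon C6, and C6 bonds to N4 of a pyrrolidine ring, where C3 carries a methyl and C2 is a methylene. In `c1c(cc(C(F)(F)F)cc1)S(N1c2cc(-c3cc(cc(F)c3)OC(F)F)ccc2C[C@H]1C[C:10]([N:7]1[CH2:8]C(=O)[CH2:11]1)=[O:9])(=O)=O`, molecule B, an indoline has a nitrogen carrying a sulfonyl group with a trifluoromethylphenyl ring, and its benzene ring carries a phenyl ring with fluorine and difluoromethoxy groups. A methylene links the indoline to the carbonyl carbon C10, and C10 bonds to N7 of an azetidinone ring. The step, each time, is a rotation around the bond from carbon to nitrogen of a tertiary amide. At the moving part, each nitrogen sits in a ring and has ring carbons on both flanks, and each carbonyl carbon holds an oxygen. The drawings part in the details: the flanks of N4 are a methyl-bearing carbon and a methylene, and C6 holds a pyrrole carbon, whereas C8 and C11 are both methylenes and C10 holds a methylene. The source of both geometries and energies is OrbMol v2 (a neural network potential). C3 and C2 of molecule A trade places: C3 is on the side of O5 in the first minimum, C2 in the second minimum. The group joined through C6-C1 of molecule A turns as well. C6-N4 of molecule A moves from 1.36 Å through 1.44 Å at the saddle to 1.36 Å. Counting starts at the starting minimum, in gas-phase electronic energy. The rotation crosses a saddle point 12.4 kcal/mol above the start for molecule A. Each barrier comes from one starting conformer only. The second minimum of molecule A sits 1.9 kcal/mol above the first. OrbMol v2 aims to copy ωB97M-V/def2-TZVPD. The side of O9 of molecule B is held by C11 in the first minimum and by C8 in the second minimum. C10-N7 of molecule B is 1.35 Å in the first minimum, 1.44 Å at the saddle and 1.35 Å in the second minimum. The path runs over a saddle point 17.4 kcal/mol above the start for molecule B. The end of molecule B lies at 0.4 kcal/mol against the start, which counts as level. Each molecule has one located saddle point here, and others may exist. Now set the saddle points side by side. Molecule B has the higher barrier, 5.0 kcal/mol above that of molecule A. Recall the pyrimidine of the one drawing and the sulfonyl group of the other. The molecules differ in more than the groups beside the axis.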